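`CCN1CCC(=O)N(c2c[c:5]([Br:4])ccc2C)C1=S.[Cu:3]<-1([N:6]2C(CCC2)=[O:2])<-[NH](CC[NH:1]1C)C`

What stays the same on both sides of this step is the pair of nitrogen ligands on Cu3 and the aryl ring, with its methyl group and its attached ring carrying the thione and the carbonyl. The step reads `CCN1CCC(=O)N(c2c[c:5]([Br:4])ccc2C)C1=S.[Cu:3]<-1([N:6]2C(CCC2)=[O:2])<-[NH](CC[NH:1]1C)C>>[Cu:3]<-1(<-[NH](C)CC[NH:1]1C)([N:6]1C(CCC1)=[O:2])([Br:4])[c:5]1ccc(C)c(N2C(CCN(CC)C2=S)=O)c1`. What happens here is the cleavage of an aryl-halogen bond at a neutral copper complex, an oxidative addition. In the drawing Cu3-C5 and Cu3-Br4 form, and C5-Br4 breaks. In the drawing, C5 is the aryl carbon carrying Br4. The methyl group sits para to C5, and the nitrogen of the thione ring sits meta to it, with an ethyl group on the other nitrogen of that ring. Both energies and geometries rest on OrbMol v2, which is a neural network potential. At the start Cu3 bears dimethylethylenediamine and a deprotonated pyrrolidinone. The two drawn molecules lie together as a single complex at the start. At the start the aryl halide lies beside the complex and is not bound to Cu3, so the barrier holds its whole approach. This is a single step of the cycle, from a complex treated as already formed. All three points were computed with paired spins, as a singlet.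

The forecaster was given the drawing, the kind of step, the method and a note on the starting form, and no number. The forecaster judged Cu3 an electron-rich, low-coordinate centre, fed by the neutral diamine nitrogens and the strongly donating anionic N6, yet it reasoned that copper gives up its filled d electrons reluctantly and that the step would stay costly. It found the aryl ring of little help, the imide nitrogen meta to C5 withdrawing about as much as the para methyl donated, though it judged bromide a reasonable leaving partner, with a weaker bond than a chloride's, and saw no ortho crowding at C5. It reasoned that the starting minimum gained from gas-phase contacts within and between the partners, among them hydrogen bonding from the amine hydrogens to O2 or the thione, and that losing some of these on the way to the saddle point added to the barrier. It expected the crowded product to stay uphill despite its strong copper-aryl and copper-bromine bonds, the metal being poorly suited to that form. From this it judged the reverse barrier fairly small and the saddle point late. It pictured that saddle point with the copper-carbon bond almost formed and the carbon-bromine bond substantially stretched.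

The calculation comes next. OrbMol v2 was fitted to ωB97M-V/def2-TZVPD, and a small network taught at that level on like steps corrected its electronic energies. The energies come first, the distances after them. The scale is gas-phase electronic energy, from the starting minimum. The path crosses a barrier that comes to 15.5 kcal/mol. The barrier counts from a single arrangement and conformer of the partners, and a lower one may exist. The guess for the barrier, 27.0 kcal/mol, was 11.5 kcal/mol too high. The second minimum sits 8.2 kcal/mol above the first, and for end minus start the forecast came to 12.0 kcal/mol, 3.8 kcal/mol too high.

C5-Br4 moves from 1.90 Å in the reactant form to 2.22 Å at the saddle point and to 3.12 Å in the product form; for C5-Br4 in the transition structure the forecast stood at 2.20 Å, 0.02 Å too short. Cu3-C5 runs from 2.05 Å at the saddle to 1.90 Å in the product form; the guess for Cu3-C5 at the transition state, 1.98 Å, turned out 0.07 Å too short. Cu3-Br4 is 2.37 Å both at the saddle point and in the product form. The angle C5-Cu3-Br4 is 60° at the saddle point and 93° in the product form. Cu3-N6 runs from 1.98 Å in the transition structure to 1.90 Å in the product form. H1 sits on a diamine nitrogen, and O2 is the carbonyl oxygen of the pyrrolidinone on Cu3. The contact H1···O2 is 1.8 Å at the saddle, against 1.9 Å in the reactant form and 2.0 Å in the product form. At the end of this step one nitrogen of the chelating ligand is held only loosely by copper.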